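Take the drawing in front of you and ask what sits on or next to the reacting atoms: `CN(C)C(=O)C[C@@:1]1([F:6])[N:7]=[N:4]1>>CN(C)C(=O)C[C:1][F:6].[N:7]#[N:4]`. As drawn, from left to right, this step is a loss of dinitrogen from a diazirine to a carbene. What do you see on C1 in `CN(C)C(=O)C[C:1]1([F:6])[N:7]=[N:4]1`? You see four bonds from that carbon: one to fluorine F6, one to a methylene carbon, and one each to the nitrogens N7 and N4. The methylene carbon is joined in turn to the carbonyl carbon of a dimethylamide group. How large is the ring? Count C1, N7 and N4 and you have three atoms, with a double bond drawn between the two nitrogens. Which bonds break? Two of them: C1-N7 and C1-N4. What becomes of the nitrogens? N7 and N4 end up as `[N:7]#[N:4]`, and N7-N4 rises to a triple bond. And what do you have on the other side? In `CN(C)C(=O)C[C:1][F:6]`, C1 is bonded only to F6 and the methylene carbon. The structures are the gas-phase ones throughout, and a solvent model is laid on them in single-point calculations; each barrier stands above the reactant at its lowest located minimum; the barriers told here are electronic energies, all at B3LYP-D3(BJ)/def2-SVP. For this step the calculation gives a barrier of 36.4 kcal/mol in a conductor-like polarizable continuum model of acetonitrile and of 37.4 kcal/mol in the SMD (solvation model based on density) continuum model of acetonitrile; the shift with the change of model is +1.0 kcal/mol. Among the steps counted for the class, 105 in all, the barrier shifts by a median of +0.6 kcal/mol, in eight of ten steps by +0.1 kcal/mol to +1.0 kcal/mol; this step, itself counted, lies at the upper edge of that span. When a further step of the class is taken up, the barrier in the SMD model of acetonitrile is estimated as the one in the conductor-like model of acetonitrile plus 0.6 kcal/mol, the margin being 0.5 kcal/mol, the span's greatest distance from the median; that margin is on the change of model alone; at 0.5 kcal/mol the margin is over half of the median's 0.6 kcal/mol: the rule says which way the barrier shifts rather than how far. This step's barrier by the rule is 36.4 kcal/mol plus 0.6 kcal/mol, which is 37.0 kcal/mol; in the SMD model of acetonitrile the calculation finds 37.4 kcal/mol; the gap, 0.4 kcal/mol, lies inside the margin; with nothing added the gap would be 1.0 kcal/mol.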